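Take this step, `COCc1ccc[c:9]([O:4]/[C:1](C(F)(F)F)=[N:6]/C)c1>>COCc1ccc[c:9]([N:6](C)[C:1](C(F)(F)F)=[O:4])c1`, and begin with the groups on the reacting atoms. On the left, C9 is a carbon of a benzene ring and carries O4. The same ring bears a methoxymethyl group, meta to C9. O4 is joined to C1, which also bears a trifluoromethyl group and a double bond to N6. N6 carries a methyl group. On the right, N6 sits on C9 and keeps its methyl group, and O4 is a carbonyl oxygen on C1.

The step drawn here, read from left to right, is a Chapman rearrangement.

You can also read off what must change: C9-N6 forms and C9-O4 breaks, while O4-C1 rises to a double bond and C1-N6 drops to a single bond.

Now think as a forecaster would, with the structures alone. One would expect the lone pair of N6 to attack C9 and the bond from C9 to O4 to break in that same move. The forecaster reasoned that C9 would turn tetrahedral in a bridged arrangement, so the step should be intrinsically costly. It thought the trifluoromethyl group on C1 would weaken N6 as an attacker. The meta methoxymethyl group should give C9 no real help either. The forecaster expected C9-N6 to form ahead of the cleavage of C9-O4, since the attacked carbon would prefer attack before its leaving bond had lengthened. The forecaster judged that the strong energy release and the bridged geometry would put the transition state near the middle of the path. It pictured one continuous stage through a single transition state.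

Two conventions before you read on. Energies are given in electronic energy at B3LYP-D3(BJ)/def2-SVP in the gas phase and a barrier is counted from the minimum at the reactant end of the path, unless something else is named. By bond order is meant the Wiberg bond order in the IAO basis, by charge the IAO charge.

Where does the transition state lie? The transition state comes at 47% of the stretch of the path in which the bonds change. The blind forecast that the transition state would be central holds: at the transition state the two forming and breaking bonds stand, on average, at 47% of their change in bond order; under 40% counts as early and over 60% as late, so it is central; the per cent of the stretch measures something else, the place on the way.

How high is the climb? The calculation finds a barrier that comes to 44.7 kcal/mol above the minimum at the reactant end of the path, in electronic energy at ωB97M-V/def2-TZVP//B3LYP-D3(BJ)/def2-SVP in the gas phase. Beside it stands a barrier that comes to 43.4 kcal/mol above the minimum at the reactant end of the path, in electronic energy at B3LYP-D3(BJ)/def2-SVP in the gas phase. The blind forecast of 38.0 kcal/mol for the barrier in electronic energy above the minimum at the reactant end of the path at B3LYP-D3(BJ)/def2-SVP in the gas phase proved 5.4 kcal/mol too low.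

Now watch the two bonds at C9, C9-N6 and C9-O4. 49% of the way along the stretch of the path in which the bonds change, the electronic energy at B3LYP-D3(BJ)/def2-SVP in the gas phase lies 43.3 kcal/mol above the minimum at the reactant end of the path; C9-N6 measures 1.92 Å (bond order 0.47), C9-O4 measures 1.82 Å (0.47).

Do the bonds change together or one after the other? At the transition state, C9-O4 and C9-N6 are about equally far along. As for the sequence along the whole path, the blind forecast that C9-N6 would change before C9-O4 along the path stays open: the calculation does not settle it.

And the shape of the path? The forecast that the path would run in one stage holds: along the path the bonds change in one stage.

Go on now and look once again at N6 and O4 on C9. 98% of the way along the stretch of the path in which the bonds change, the electronic energy at B3LYP-D3(BJ)/def2-SVP in the gas phase lies 6.2 kcal/mol above the minimum at the reactant end of the path; C9-N6 measures 1.54 Å (bond order 0.92), C9-O4 measures 2.24 Å (0.04). At 98% of that stretch the path is not yet at its end: the energy there lies 26.1 kcal/mol above the minimum at the product end of the path. The calculation puts the step at a reaction energy of -19.9 kcal/mol between the minima at the two ends of the path, in electronic energy at B3LYP-D3(BJ)/def2-SVP in the gas phase.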